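A: Begin with what the forecaster could see. It had the reactant `CN(C)/[CH:6]=[CH:9]\[O:2][CH2:7]/[CH:4]=[CH:3]/C`, the product `CN(C)[C@@H:6]([C@H:3](C)[CH:4]=[CH2:7])[CH:9]=[O:2]`, the list of bonds that change, and the word that the six reacting atoms sit in a ring of boat shape. It had no energy, no distance and no bond order.

B: Then read me the structures as drawn.

A: C6 carries the dimethylamino group and is doubly bonded to C9. C9 is bonded to O2, and O2 to the methylene carbon C7. C7 is joined to C4, which is doubly bonded to C3, and C3 bears a methyl group. C6-C3 forms. O2-C7 breaks. In the product C9 and O2 make up an aldehyde group, and C4 and C7 a vinyl group.

B: How did the forecaster get from there to a barrier?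

A: The forecaster reasoned that the dimethylamino group would push electron density into C6 and should bring the barrier down. It thought that the methyl group on C3 would cost a little at the new bond, but that it would also support some cationic character at that end. The boat was expected to lie above a chair arrangement, and the forecaster argued that eclipsing and poorer overlap would be the cause.

B: And the geometry?

A: The forecaster pictured the bond at the amino-bearing carbon as somewhat advanced. It thought that the cleavage at oxygen would be under way as well. The saddle point was therefore expected to be central.

B: Then the optimised saddle point. Take the new carbon-carbon bond.

A: The optimised structure has C6-C3 measuring 2.72 Å at the transition state, against C6-C3 measuring 1.57 Å at the product end of the path. On that distance, the blind forecast of 2.22 Å for C6-C3 at the transition state was 0.50 Å too short.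

B: What about the ether bond?

A: Here the path begins with O2-C7 measuring 1.44 Å at the reactant end of the path and reaches O2-C7 measuring 2.13 Å at the transition state. The forecast of 1.95 Å for O2-C7 was 0.18 Å too short.

B: Distances are one gauge. How far have the bonds come electronically?

A: A convention is needed for that: bond orders are Wiberg bond orders in the IAO basis and charges are IAO charges, at B3LYP-D3(BJ)/def2-SVP. The two bonds show a C6-C3 bond order of 0.15 at the transition state and an O2-C7 bond order of 0.31. Counted as progress, C6-C3 stands at 16% of its change in bond order, and O2-C7 stands at 66% of its change in bond order.

B: Which of the two moves ahead along the path?

A: Along the path O2-C7 changes before C6-C3, and along the path the bonds change in one stage.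

B: And the four bonds that only change their order?

A: On the oxygen side the calculation finds a C9-O2 bond order of 1.42 at the transition state and a C6-C9 bond order of 1.38. The other fragment has a C7-C4 bond order of 1.44 and a C4-C3 bond order of 1.52.

B: Where does that place the saddle point between the two ends?

A: On average the two forming and breaking bonds stand at 41% of their change in bond order. As to its position, the blind forecast that the transition state would be central holds: the saddle point is central.

B: Do the charges at the breaking bond shift?

A: O2 goes from a charge of -0.36 e on O2 at the reactant end of the path to a charge of -0.46 e on O2 at the transition state. C7 goes from a charge of -0.04 e on C7 at the reactant end of the path to a charge of -0.19 e on C7 at the transition state.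

B: Now the energies. State the convention.

A: For all of them, the level is ωB97M-V/def2-TZVP//B3LYP-D3(BJ)/def2-SVP in the gas phase and the energies are given in free energy (harmonic, 1 atm), unless something else is named; a barrier is counted from the reactant at its lowest located minimum.

B: What does the rearrangement yield overall?

A: Computed across the step is a -12.7 kcal/mol reaction energy in free energy (harmonic, 1 atm) between the separate, relaxed molecules of the two sides at ωB97M-V/def2-TZVP//B3LYP-D3(BJ)/def2-SVP in the gas phase.

B: And how high is the boat?

A: The saddle point stands for a barrier in free energy (harmonic, 1 atm) above the reactant at its lowest located minimum at ωB97M-V/def2-TZVP//B3LYP-D3(BJ)/def2-SVP in the gas phase that comes to 32.3 kcal/mol. For the height, the blind forecast of 30.0 kcal/mol for the barrier in free energy (harmonic, 1 atm) above the reactant at its lowest located minimum at ωB97M-V/def2-TZVP//B3LYP-D3(BJ)/def2-SVP in the gas phase was 2.3 kcal/mol too low.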